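Let us start with what sits around the reacting atoms in `COC(OC)[CH2:6][OH:9].FC[CH:4]=[O:2]>>COC(OC)[CH:6]=[O:9].FC[CH2:4][OH:2]`. C6 is a methylene carbon that carries the hydroxyl oxygen O9, and its neighbouring carbon bears two methoxy groups, the dimethyl acetal group. C4 is an aldehyde carbon, double-bonded to O2, and its neighbour is the fluoromethyl group. Across the arrow, H6-C6 and O9-H9 break, while H6-C4 and H9-O2 form. C6-O9 rises to a double bond and C4-O2 drops to a single bond. The step drawn here, read from left to right, is an uncatalysed transfer of two hydrogens from an alcohol to a carbonyl group.

Before we look at any number, what would one expect from the structures alone? The forecaster reasoned that a hydride would have to pass between two carbon centres with no metal or acid to polarise the carbonyl. It reasoned that the oxygens and carbons would have to approach inside their normal contact, so the transfer should be costly. The forecaster expected the acetal oxygens to help C6 a little, which is probably mistaken, as they withdraw electrons from C6 inductively and should hinder its loss of hydride. It reasoned that the fluoromethyl group would make C4 more willing to accept the hydride. The forecaster concluded that these effects would keep the barrier a little below that of two plain alkyl partners. For the two ends, the forecaster reasoned that one alcohol and one aldehyde would trade places with another pair, so the two sides should lie close in energy. The forecaster thought that the fluoromethyl group would destabilise its carbonyl more than the acetal group would destabilise the new one, so the step should run slightly downhill.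

Now we turn to the calculation. Energies are given in electronic energy at ωB97M-V/def2-TZVP//B3LYP-D3(BJ)/def2-SVP in the gas phase and a barrier is counted from the separated molecules, unless something else is named. The calculation gives a 28.7 kcal/mol barrier at ωB97M-V/def2-TZVP//B3LYP-D3(BJ)/def2-SVP in the gas phase, in electronic energy, above the separated molecules. The blind forecast of 38.0 kcal/mol for the barrier in electronic energy above the separated molecules at ωB97M-V/def2-TZVP//B3LYP-D3(BJ)/def2-SVP in the gas phase proved 9.3 kcal/mol too high.

From where do we count, though? Two partners also have the complex they form as a starting point. That second zero brings a 33.1 kcal/mol barrier at ωB97M-V/def2-TZVP//B3LYP-D3(BJ)/def2-SVP in the gas phase, in electronic energy, above the complex of the two partners. We can ask the same question of the method that built the geometries. Counted from the complex of the two partners the barrier in electronic energy at B3LYP-D3(BJ)/def2-SVP in the gas phase is 8.6 kcal/mol higher than counted from the separated molecules. Keep basis-set superposition in mind: with a double-zeta basis, partners that sit close use each other's basis functions, so the complex and the saddle point both come out a few kcal/mol too low relative to the separated molecules.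

What happens when we keep the geometries and change the method? On the geometries optimised at B3LYP-D3(BJ)/def2-SVP, the saddle point's and those of the minima on both sides, the barrier in electronic energy above the separated molecules in the gas phase comes to 19.0 kcal/mol at B3LYP-D3(BJ)/def2-SVP, 28.1 kcal/mol at M06-2X/6-311+G(d,p), 27.5 kcal/mol at M06-2X/def2-TZVP, 27.7 kcal/mol at ωB97X-D/def2-TZVP and 28.7 kcal/mol at ωB97M-V/def2-TZVP. We can read each step away from the starting method on its own. From B3LYP-D3(BJ)/def2-SVP to M06-2X/6-311+G(d,p)//B3LYP-D3(BJ)/def2-SVP the barrier, counted from the separated molecules, rises by 9.1 kcal/mol; both barriers are in electronic energy in the gas phase. Next, from B3LYP-D3(BJ)/def2-SVP to M06-2X/def2-TZVP//B3LYP-D3(BJ)/def2-SVP the barrier, counted from the separated molecules, rises by 8.5 kcal/mol; both barriers are in electronic energy in the gas phase. Then, from B3LYP-D3(BJ)/def2-SVP to ωB97X-D/def2-TZVP//B3LYP-D3(BJ)/def2-SVP the barrier, counted from the separated molecules, rises by 8.7 kcal/mol; both barriers are in electronic energy in the gas phase.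

Last, we add the continuum models to the board. Going from the gas phase to a conductor-like polarizable continuum model of acetonitrile at B3LYP-D3(BJ)/def2-SVP, in electronic energy, raises the barrier, counted from the separated molecules, by 2.4 kcal/mol. Next, going from the gas phase to the SMD (solvation model based on density) continuum model of acetonitrile at B3LYP-D3(BJ)/def2-SVP, in electronic energy, raises the barrier, counted from the separated molecules, by 1.5 kcal/mol. Then, going from the gas phase to a conductor-like polarizable continuum model of toluene at B3LYP-D3(BJ)/def2-SVP, in electronic energy, raises the barrier, counted from the separated molecules, by 1.3 kcal/mol. Finally, going from the gas phase to the SMD (solvation model based on density) continuum model of toluene at B3LYP-D3(BJ)/def2-SVP, in electronic energy, moves the barrier, counted from the separated molecules, by 0.9 kcal/mol: the two values count as about the same.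

Where does the step lead? The two sides show a 0.6 kcal/mol reaction energy at ωB97M-V/def2-TZVP//B3LYP-D3(BJ)/def2-SVP in the gas phase, in electronic energy, between the separate, relaxed molecules of the two sides. The path shows a -0.3 kcal/mol reaction energy at ωB97M-V/def2-TZVP//B3LYP-D3(BJ)/def2-SVP in the gas phase, in electronic energy, between the minima at the two ends of the path. The geometry's method shows a -0.3 kcal/mol reaction energy at B3LYP-D3(BJ)/def2-SVP in the gas phase, in electronic energy, between the minima at the two ends of the path. The blind forecast of -2.0 kcal/mol for the reaction energy in electronic energy between the separate, relaxed molecules of the two sides at ωB97M-V/def2-TZVP//B3LYP-D3(BJ)/def2-SVP in the gas phase proved 2.6 kcal/mol too low.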